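The forecaster could see the two drawn molecules, the product and the list of bonds that change. It could see no energy, no optimised geometry and no orbital. The whole reaction is `CC[C:9](C)=[N+:1]=[N-:7].CC[C:6]#[CH:8]>>CC[C@@:9]1(C)[N:1]=[N:7][CH:8]=[C:6]1CC`, and partner A is `CC[C:9](C)=[N+:1]=[N-:7]`, which bears N1, N7 and C9, and partner B is `[CH:8]#[C:6]CC`, which bears C6 and C8. In the drawing C9 carries a methyl and an ethyl group as well as the diazo nitrogens. C6 is the inner alkyne carbon with its ethyl group, and C8 is the alkyne end that bears only hydrogen. C9-C6 forms and N7-C8 forms, so a five-membered ring with two nitrogens closes, and C9 ends up bonded to four non-hydrogen atoms in `CCC1=CN=N[C@]1(C)CC`.

The forecaster reasoned that both new bonds would be made in one pass over one saddle point. It thought that the two alkyl groups should make the diazo carbon the nucleophilic end of its molecule. It reasoned that an alkyne with only an alkyl group would be a poor taker of electrons, so that the pairing should be weakly polarised. The forecaster argued that this way of joining the ends would put the most substituted carbon of one molecule against the substituted carbon of the other. It thought that the nucleophilic carbon should rather go for the free alkyne end, so that this path would pay twice. The forecaster assumed a further cost for bringing two molecules into one, and from all this it guessed its barrier. For the geometry, the forecaster expected the carbon-carbon contact to be the tighter of the two and the nitrogen-carbon contact to be the wider one. It reasoned that both distances should still be much longer than finished bonds. The forecaster inferred from a ring closure that should release energy that the saddle point would come early.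

Now to the optimised saddle point, where the reacting atoms form a ring of five atoms and the vibrational analysis has a single imaginary frequency of 432i cm-1. On the course of the reaction, the path runs in one stage. The carbon-carbon contact comes first in this reading: the structure has C9-C6 at 2.31 Å at the transition state. The forecast of 2.25 Å for C9-C6 came out 0.06 Å too short, which counts as a hit. The other contact is found as N7-C8 at 2.28 Å. For this distance, the forecast of 2.40 Å for N7-C8 came out 0.12 Å too long, which counts as a hit. For scale, the finished ring has C9-C6 at 1.51 Å at the product end of the path and N7-C8 at 1.43 Å.

Distances are one way to ask how far the bonds have come, and bond orders are another. A word on terms: by bond order is meant the Wiberg bond order in the IAO basis, by charge the IAO charge, at B3LYP-D3(BJ)/def2-SVP. With that settled, the bond order of C9-C6 at the transition state, 0.27, and that of N7-C8, 0.27, are about the same. Counted against the finished ring, C9-C6 has made 28% of its change in bond order at the transition state, and N7-C8 has made 23% of its change in bond order. On average the two forming bonds stand at 26% of their change in bond order. As to where the saddle point lies on the way, the blind forecast that the transition state would be early holds: the saddle point is early.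

The bonds that are already there have shifted as well: the alkyne shows a bond order of 2.57 for C6-C8 at the transition state, and the diazo unit shows a bond order of 1.28 for C9-N1 and a bond order of 2.27 for N1-N7. How much charge passes between the two molecules is the next question. By the computed charges, partner A has given up 0.11 e of charge at the transition state. The frontier orbitals can be asked in both directions, and the gap from the HOMO of partner A to the LUMO of partner B at B3LYP-D3(BJ)/def2-SVP, 6.4 eV, and the gap from the HOMO of partner B to the LUMO of partner A at B3LYP-D3(BJ)/def2-SVP, 6.3 eV, are about the same.

What remains is the height of the climb and the depth beyond it. The convention for energies is this: unless something else is named, an energy here is a free energy (low modes after Grimme, 1 M) at M06-2X/def2-TZVP on geometries from B3LYP-D3(BJ)/def2-SVP in the gas phase, and a barrier is counted from the separated molecules. The ring closure itself comes with a reaction energy in free energy (low modes after Grimme, 1 M) between the separate, relaxed molecules of the two sides at M06-2X/def2-TZVP//B3LYP-D3(BJ)/def2-SVP in the gas phase that comes to -38.2 kcal/mol. A continuum of solvent was tried too: going from the gas phase to the SMD (solvation model based on density) continuum model of acetonitrile at B3LYP-D3(BJ)/def2-SVP, in electronic energy, raises the barrier, counted from the separated molecules, by 1.2 kcal/mol. Several functionals were applied to one set of structures, and on the geometries optimised at B3LYP-D3(BJ)/def2-SVP, the saddle point's and those of the minima on both sides, the barrier in free energy (low modes after Grimme, 1 M) above the separated molecules in the gas phase comes to 23.2 kcal/mol at B3LYP-D3(BJ)/def2-SVP, 25.5 kcal/mol at B3LYP-D3(BJ)/def2-TZVP, 24.5 kcal/mol at PBE0-D3(BJ)/def2-TZVP, 28.2 kcal/mol at ωB97X-D/def2-TZVP and 28.2 kcal/mol at M06-2X/def2-TZVP. The blind forecast of 28.0 kcal/mol for the barrier in free energy (low modes after Grimme, 1 M) above the separated molecules at M06-2X/def2-TZVP//B3LYP-D3(BJ)/def2-SVP in the gas phase came out 0.2 kcal/mol too low, which counts as a hit.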